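Which bonds have to be made and broken to get from the left side to the right side of `COC(=O)c1cs[c:5]([N:1]=[N+:3]=[N-:8])[n:9]1>>COC(=O)c1cs[c:5]2[n:1][n:3][n:8][n:9]12`?

The step drawn here, read from left to right, is an azide-tetrazole ring closure.

The bond to be made is N9-N8, the one new link between atoms, and the drawing breaks none. On the left stands a thiazole, a five-membered ring of three carbons, one sulfur and one nitrogen, with a methyl ester group on one ring carbon and an azide group on another. The ring nitrogen is N9, and the azide is a chain of three nitrogens, N1, N3 and N8. N1 is bonded to C5, N3 carries a formal positive charge, and the end atom N8 carries a formal negative charge. C5 stands between the ring sulfur and N9, and the other neighbour of N9 is the ring carbon that bears the ester group. On the right stands a bicycle with no formal charges: the thiazole ring shares an edge with a new five-membered ring of one carbon and four nitrogens. That shared edge is C5-N9, and N9 now has three ring neighbours: C5, N8 and the ester-bearing carbon.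

The comparison is of electronic energies in the gas phase; only the level of the energy changes: the geometries are those of B3LYP-D3(BJ)/def2-SVP; each reaction energy is taken between the reactant and the product, each at its lowest located minimum. This step's reaction energy reads 9.4 kcal/mol at B3LYP/def2-SVP and 8.0 kcal/mol at B3LYP-D3(BJ)/def2-SVP: the reaction energy shifts by -1.4 kcal/mol. In this class, with 401 steps counted, the shift has its median at -0.8 kcal/mol; -1.2 kcal/mol to -0.3 kcal/mol holds eight of ten; this step, one of those counted, lies under that span. For a further step in this class, the class's rule gives its reaction energy at B3LYP-D3(BJ)/def2-SVP as the one at B3LYP/def2-SVP less 0.8 kcal/mol, allowing 0.5 kcal/mol, as far as that span reaches from the median; such a margin covers the move from one level to the other and says nothing of the error left at the second. On this step: 9.4 kcal/mol less 0.8 kcal/mol gives 8.6 kcal/mol; at B3LYP-D3(BJ)/def2-SVP the calculation gives 8.0 kcal/mol, a gap of 0.6 kcal/mol, outside the margin.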